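`CC(C)[S:7][O:9][CH2:2][C:1]#[C:8]C1OCCO1`

Notes to self on one propargylic sulfenate. Reading the drawing: S7 carries an isopropyl group and is joined to O9, O9 is joined to the methylene carbon C2, C2 is joined to the alkyne carbon C1, and the other alkyne carbon, C8, bears a dioxolane ring through its acetal carbon.

The reaction as drawn: `CC(C)[S:7][O:9][CH2:2][C:1]#[C:8]C1OCCO1>>CC(C)[S@:7](=[O:9])[C:8](C1OCCO1)=[C:1]=[CH2:2]`.

The step drawn here, read from left to right, is a [2,3]-sigmatropic rearrangement of a propargylic sulfenate to an allenyl sulfoxide.

Bookkeeping: C8-S7 forms and C2-O9 breaks, and the reacting atoms form a ring of five atoms at the transition state. On the right-hand side C1 is the central allene carbon, doubly bound to C2 and C8, and S7 is double bonded to O9.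

What to expect from the structures? The forecaster reasoned that a weak sulfur-oxygen single bond would give way to a strong sulfinyl bond. It thought this gain would be the main driving force. Against that it expected a cost for turning an alkyne into an allene. It also expected a loss from trading the carbon-oxygen bond on C2 for a weaker carbon-sulfur bond on C8. The forecaster concluded that the reaction should be exothermic, with the allene penalty trimming the gain. For the barrier, the forecaster assumed that a sulfenate rearrangement would be facile. It expected the linear alkyne to need some bending. It judged that the step should proceed near room temperature or slightly above.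

Now the calculation. For all that comes, the level is ωB97M-V/def2-TZVP//B3LYP-D3(BJ)/def2-SVP in the gas phase, the energies are given in electronic energy and a barrier is counted from the reactant at its lowest located minimum, unless something else is named.

The saddle point stands at a barrier of 21.3 kcal/mol in electronic energy above the reactant at its lowest located minimum at ωB97M-V/def2-TZVP//B3LYP-D3(BJ)/def2-SVP in the gas phase. The blind forecast of 20.0 kcal/mol for the barrier in electronic energy above the reactant at its lowest located minimum at ωB97M-V/def2-TZVP//B3LYP-D3(BJ)/def2-SVP in the gas phase was 1.3 kcal/mol too low, which counts as a hit.

Next, the kinds of energy, one at a time. With zero-point energy in, the step shows a barrier of 19.6 kcal/mol in electronic energy with zero-point energy above the reactant at its lowest located minimum at ωB97M-V/def2-TZVP//B3LYP-D3(BJ)/def2-SVP in the gas phase. In enthalpy, the step has a barrier of 19.4 kcal/mol in enthalpy above the reactant at its lowest located minimum at ωB97M-V/def2-TZVP//B3LYP-D3(BJ)/def2-SVP in the gas phase.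

The free energy of activation is the difference in free energy between the transition state and the reactant, the quantity that enters the rate constant in transition state theory.

The harmonic treatment yields a barrier of 20.7 kcal/mol in free energy (harmonic, 1 atm) above the reactant at its lowest located minimum at ωB97M-V/def2-TZVP//B3LYP-D3(BJ)/def2-SVP in the gas phase. The other standard state comes with a barrier of 20.7 kcal/mol in free energy (harmonic, 1 M) above the reactant at its lowest located minimum at ωB97M-V/def2-TZVP//B3LYP-D3(BJ)/def2-SVP in the gas phase. With the low modes handled after Grimme, the step shows a barrier of 20.1 kcal/mol in free energy (low modes after Grimme, 1 atm) above the reactant at its lowest located minimum at ωB97M-V/def2-TZVP//B3LYP-D3(BJ)/def2-SVP in the gas phase. Changing the standard state on that treatment brings a barrier of 20.1 kcal/mol in free energy (low modes after Grimme, 1 M) above the reactant at its lowest located minimum at ωB97M-V/def2-TZVP//B3LYP-D3(BJ)/def2-SVP in the gas phase.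

Where the step leads. The step ends with a reaction energy that comes to -5.2 kcal/mol in electronic energy between the reactant and the product, each at its lowest located minimum at ωB97M-V/def2-TZVP//B3LYP-D3(BJ)/def2-SVP in the gas phase. The blind forecast of -17.0 kcal/mol for the reaction energy in electronic energy between the reactant and the product, each at its lowest located minimum at ωB97M-V/def2-TZVP//B3LYP-D3(BJ)/def2-SVP in the gas phase was 11.8 kcal/mol too low. The path has a reaction energy that comes to -1.0 kcal/mol in electronic energy between the minima at the two ends of the path at ωB97M-V/def2-TZVP//B3LYP-D3(BJ)/def2-SVP in the gas phase. The geometry method reports a reaction energy that comes to 6.2 kcal/mol in electronic energy between the minima at the two ends of the path at B3LYP-D3(BJ)/def2-SVP in the gas phase.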